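How high is the barrier to turning the amide group of this molecule? The drawing to read is `COc1cc(-c2cc(OC)c3c([CH2:2][N:5]([C:4](=[O:3])[CH2:6]OC)[CH2:1]CO3)c2)ccc1`. No bond forms or breaks: this is a rotation about the carbon-nitrogen bond in a tertiary amide. The axis is C4-N5, and N5 belongs to a ring fused to a benzene ring. Its ring neighbours differ: C1 is a methylene leading through another methylene to the ring oxygen, while C2 is a methylene attached directly to the benzene ring. On the other side of the axis, C4 carries the carbonyl oxygen O3 and C6, a methylene bearing a methoxy group. Farther out, the benzene ring bears a methoxy group beside the ring oxygen and, across from that oxygen, a phenyl ring with its own methoxy group. The source of both energies and geometries is the neural network potential OrbMol v2. Which ring carbon faces O3 at each end of the turn? How far does the turn carry the torsions? Does C4-N5 stretch on the way up, and does N5 leave the plane of its neighbours? Do the carbonyl and C6 respond? How high does the energy climb, and where does it finish?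

C1 and C2 trade places: C1 is on the side of O3 at the start, C2 at the end. The torsion O3-C4-N5-C1 is about 5° at the start, 63° in the transition state and about 170° at the end. The torsion angle O3-C4-N5-C2 is about 170° at the start, -63° at the transition state and about 5° at the end. C4-N5 moves from 1.36 Å through 1.44 Å at the transition state to 1.37 Å. At the saddle point the angle sum at N5 comes to about 335°; it is 359° at the start and 358° at the end. At the saddle point C1 and C2 straddle the carbonyl plane and lean toward O3. C4-O3 measures 1.20 Å at the transition state, against 1.22 Å at the start and 1.22 Å at the end. C4-C6 reads 1.51 Å at the saddle, against 1.53 Å at the start and 1.53 Å at the end.

The scale is gas-phase electronic energy, from the starting minimum, if nothing else is said. The turn passes through a saddle point 16.0 kcal/mol above the start in electronic energy. The path started from a single initial conformer. The thermal correction gives 16.0 kcal/mol as the free energy of activation at 298 K and one atmosphere (Grimme's treatment of low modes). The end lies 2.0 kcal/mol above the start in electronic energy. That leaves a return barrier of 14.0 kcal/mol in electronic energy. Only one of the two ways over the top was followed. The free energy of the step at 298 K comes to 2.0 kcal/mol. OrbMol v2 stands in for ωB97M-V/def2-TZVPD.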